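Two bonds have to be made and one broken in `C[N:5]=[C:7]=NC1CCCC1.C[C:4](=[O:2])[OH:1]>>C[NH:5]/[C:7](=N/C1CCCC1)[O:2][C:4](C)=[O:1]`: N5-H1 forms, C7-O2 forms and O1-H1 breaks. As drawn, from left to right, this step is an addition of a carboxylic acid to a carbodiimide over a ring of six, giving the O-acylisourea. On the left stands the carbodiimide `C[N:5]=[C:7]=NC1CCCC1`, whose central carbon C7 is double-bonded to two nitrogens. N5 bears a methyl group, and the other nitrogen bears a cyclopentyl ring of five carbons. Beside it stands acetic acid `C[C:4](=[O:2])[OH:1]`, in which C4 carries a methyl group, a double bond to O2 and a single bond to O1, and O1 carries H1. On the right stands the single product `C[NH:5]/[C:7](=N/C1CCCC1)[O:2][C:4](C)=[O:1]`. H1 passes from O1 to N5. The new bond at C7 joins the central carbon to the oxygen that was doubly bonded in the acid. N5-C7 drops to a single bond, O2-C4 drops to a single bond, and C4-O1 rises to a double bond. In the product, N5 carries the methyl group, the former H1 and C7, while C7 carries N5, O2 and a double bond to the nitrogen with the cyclopentyl ring. Reaction energies are differences between the separate, relaxed molecules of the two sides; the comparison is of electronic energies in the gas phase; the geometries come from B3LYP-D3(BJ)/def2-SVP and stay the same at both levels. This step's reaction energy reads -16.7 kcal/mol at B3LYP/def2-SVP and -20.4 kcal/mol at B3LYP-D3(BJ)/def2-SVP; that is a shift of -3.7 kcal/mol. Over 49 counted steps of this class, the median shift is -5.4 kcal/mol, with eight of ten between -6.6 kcal/mol and -4.8 kcal/mol; this step is among those counted and lies over that span. Given a further step of the class, the class's rule gives that step's reaction energy at B3LYP-D3(BJ)/def2-SVP as the one at B3LYP/def2-SVP less 5.4 kcal/mol, usually to within 1.2 kcal/mol (how far that span reaches from its median); such a margin covers the move from one level to the other and says nothing of the error left at the second. On this step: -16.7 kcal/mol less 5.4 kcal/mol gives -22.1 kcal/mol; at B3LYP-D3(BJ)/def2-SVP the calculation gives -20.4 kcal/mol; the two values lie 1.7 kcal/mol apart, outside the margin.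

How often such an estimate holds was counted on some computed cases of the class; for further cases it may hold less often.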